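`COC[C:1]1=[C:4](C(=O)OC)[C:8](=[O:3])[C:2](=[O:7])[O:9]1`

You have a methoxymethyl group on C1 and a methyl ester on C4, two ring carbons joined by a double bond, in this reaction: `COC[C:1]1=[C:4](C(=O)OC)[C:8](=[O:3])[C:2](=[O:7])[O:9]1>>COC[C:1]([C:4](C(=O)OC)=[C:8]=[O:3])=[O:9].[C-:2]#[O+:7]`. As drawn, from left to right, this step is a loss of carbon monoxide from a furan-2,3-dione to an alpha-oxoketene. What is the molecule on the left? It is a five-membered ring of four carbons and one oxygen. Start at O9 and you reach C2, a carbonyl carbon bearing O7, then C8, a ketone carbon bearing O3, then C4 and C1, and C1 is bonded back to O9. What stands on the right? Two separate molecules: an open chain and carbon monoxide, which consists of C2 and O7. In the chain, O9 is a ketone oxygen on C1, and C4, C8 and O3 form the ketene unit. Which bonds are gone? O9-C2 breaks and C2-C8 breaks. Which are new? No pair of atoms is newly joined. O9-C1 rises to a double bond, C4-C1 drops to a single bond, and C8-C4 rises to a double bond. C2-O7 is drawn double on the left and triple on the right, with a formal minus charge on C2 and a formal plus charge on O7. A reaction energy is the difference between the separate, relaxed molecules of the two sides; the energies are electronic, in the gas phase; both levels are run on one set of geometries, from B3LYP-D3(BJ)/def2-SVP. This step's reaction energy is 17.1 kcal/mol at B3LYP-D3(BJ)/def2-SVP and 11.5 kcal/mol at B3LYP-D3(BJ)/def2-TZVP, a shift of -5.6 kcal/mol. For this class (350 counted steps), the same change of level shifts the reaction energy by -6.6 kcal/mol in the median, by -7.7 kcal/mol to -6.1 kcal/mol in eight of ten; this step is among those counted and lies over that span. For a further step of this class, the class's rule gives its reaction energy at B3LYP-D3(BJ)/def2-TZVP as the one at B3LYP-D3(BJ)/def2-SVP less 6.6 kcal/mol; the margin is 1.1 kcal/mol, as far as that span reaches from the median; that margin is on the change of level alone. On this step: 17.1 kcal/mol less 6.6 kcal/mol gives 10.5 kcal/mol; at B3LYP-D3(BJ)/def2-TZVP the calculation gives 11.5 kcal/mol, 1.0 kcal/mol away, inside the margin; since the margin is the span's longer side, a step beyond the end nearer the median can still lie inside it.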